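A: Every bond stays the same on both sides of this step, and start and end are drawn alike: `[O:4]=[N+:9]([O-])[c:2]1[c:6](C)nc([n:1][c:5]1-[n:10]1[cH:7]cn[c:3]1[CH3:11])N1CCC(CC1)C`.

B: A pyrimidine ring carries an imidazole ring through N10-C5. A methylpiperidine sits through its nitrogen on the carbon between N1 and the other ring nitrogen, and C6 holds a methyl group of its own.

A: The motion is a rotation around the bond that joins two aromatic rings, through the plane.

B: Then look at the atoms that flank that bond on each ring. Around N10-C5, C7 bears a hydrogen, C3 bears a methyl group, N1 is bare and C2 bears a nitro group.

A: The source of the energies and structures is OrbMol v2, a neural network potential.

B: For the labels, H11 is a hydrogen of the methyl group on the imidazole, H7 is the hydrogen on C7, and N9 is the nitrogen of the nitro group. The drawing leaves the stance of the rings open. Which atoms meet as the imidazole goes through the plane of the pyrimidine?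

A: At the transition state C3 faces N1 and C7 faces C2.

B: And are the rings flat against each other at the start, or only on the way through?

A: The angle between the two ring planes goes from about 40° in the form it leaves to 2° in the transition state and to about 40° in the form it reaches. At the transition state the torsion C3-N10-C5-C2 comes to -176°.

B: What meets what on each edge of that passage?

A: On the edge where C3 faces N1, the closest contact at the saddle point is H11···N1 at 2.59 Å. Where C7 passes C2, H7···N9 closes to 2.23 Å at the saddle point.

B: Does the angle at N10 open up to let C7 by?

A: In the form it leaves the angle C7-N10-C5 is 126°, at the transition state 127°, in the form it reaches 126°.

B: And does the nitro group sit still while the imidazole goes past?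

A: A turn about C2-N9 comes with the motion.

B: The potential mimics ωB97M-V/def2-TZVPD. What, then, does the passage cost?

A: The measure is gas-phase electronic energy, from the starting form, if nothing else is said.

B: The step needs a 4.2 kcal/mol barrier in electronic energy and a barrier of 5.0 kcal/mol in free energy at 298 K, low modes after Grimme.

A: The path was traced from one initial conformer.

B: Where does the step end up against its start?

A: The end lies at 0.1 kcal/mol in electronic energy against the start, which counts as level. In free energy at 298 K the end lies at 0.0 kcal/mol against the start.

B: Was the other way through the plane followed as well?

A: A second flat form, C3 beside C2, was left out.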